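`COC(=O)[C@:6]12[C@@H](C3CC3)C[C@H:8]([CH:9]=[CH:7]1)[O:4][C:2]2=O`

C6 is a quaternary bridgehead carbon. It carries the ester group, the lactone carbonyl carbon C2, the alkene carbon C7 and the ring carbon that bears the cyclopropyl group. C8, the other bridgehead, carries the ring oxygen O4 and is joined to C9, the partner of C7 in the double bond. O4 links C8 to C2.

The step as drawn: `COC(=O)[C@:6]12[C@@H](C3CC3)C[C@H:8]([CH:9]=[CH:7]1)[O:4][C:2]2=O>>COC(=O)[C:6]1=[CH:7][CH:9]=[CH:8]C[C@@H]1C1CC1.O=[C:2]=[O:4]`. The step drawn here, read from left to right, is a retro-Diels-Alder loss of carbon dioxide from the bicyclic adduct of a 2-pyrone and an alkene. The bonds C6-C2 and C8-O4 break. C6-C7 rises to a double bond, C9-C8 rises to a double bond, O4-C2 rises to a double bond, and C7-C9 drops to a single bond.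

From these structures one would expect no intermediate. The forecaster reasoned that both bonds would loosen within one transition state, so the path should run in one stage. The forecaster reasoned that the ester group on C6 would stabilize negative charge there. It reasoned that the lone pair of O4 could support positive character at C2. The forecaster concluded that stretching C6-C2 should be the cheaper motion and should run ahead. C8-O4 should come second, since stretching it would put positive charge on an allylic carbon and negative charge on oxygen. The forecaster pictured a central transition state, with the fragments partly separated and the diene partly formed. The forecaster reasoned that the gain from a conjugated diene and carbon dioxide would lower the barrier, but that two bonds would have to be stretched.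

Does the path stop at an intermediate? The blind forecast that the path would run in one stage holds: the path runs in one stage.

Now for the path itself. Here, unless something else is named, an energy here is an electronic energy at B3LYP-D3(BJ)/def2-SVP in the gas phase, and a barrier is counted from the minimum at the reactant end of the path. Likewise, the bond orders are of Wiberg's kind, in the IAO basis and the charges are IAO charges. Take the bonds C6-C2 and C8-O4: at 26% of the stretch of the path in which the bonds change the electronic energy at B3LYP-D3(BJ)/def2-SVP in the gas phase is 20.4 kcal/mol above the minimum at the reactant end of the path, with C6-C2 at 1.62 Å (bond order 0.82), C8-O4 at 1.89 Å (0.60).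

Where does the transition state lie? The transition state lies at 51% of the stretch of the path in which the bonds change. The blind forecast that the transition state would be central holds: the two breaking bonds have made 54% of their change in bond order at the transition state, on average: by that measure (under 40% early, over 60% late) it is central; where it lies on the way, in per cent of the stretch, is another measure.

Do C6-C2 and C8-O4 change together or one after the other? The blind forecast that C6-C2 would change before C8-O4 along the path does not hold: along the path C8-O4 changes before C6-C2. In the calculation, C8-O4 reaches half of its change at 39% of the stretch of the path in which the bonds change, while C6-C2 reaches half of its change at 57% of that stretch. At the transition state, C6-C2 is less advanced than C8-O4.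

How high is the barrier? The calculation gives a barrier in electronic energy above the minimum at the reactant end of the path at ωB97M-V/def2-TZVP//B3LYP-D3(BJ)/def2-SVP in the gas phase that comes to 35.9 kcal/mol. Beside it stands a barrier in electronic energy above the minimum at the reactant end of the path at B3LYP-D3(BJ)/def2-SVP in the gas phase that comes to 28.7 kcal/mol. The blind forecast of 30.0 kcal/mol for the barrier in electronic energy above the minimum at the reactant end of the path at B3LYP-D3(BJ)/def2-SVP in the gas phase was 1.3 kcal/mol too high, which counts as a hit.

Look then at C6-C2 and C8-O4 again: at 96% of the stretch of the path in which the bonds change the electronic energy at B3LYP-D3(BJ)/def2-SVP in the gas phase is 8.2 kcal/mol above the minimum at the reactant end of the path, with C6-C2 at 2.37 Å (bond order 0.09), C8-O4 at 2.44 Å (0.03). The point at 96% of that stretch is not the path's end: its energy stands 22.7 kcal/mol above the minimum at the product end of the path. The step has a reaction energy of -14.5 kcal/mol in electronic energy between the minima at the two ends of the path at B3LYP-D3(BJ)/def2-SVP in the gas phase.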